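The bonds to be made and broken, named by the atom labels of `C=[C:7]([NH2:5])[N:2](O)[C:8](C)=O>>C[C:8](=O)[NH2:5].C=[C:7]=[N:2]O`, are C8-N5, N2-C8 and C7-N5. The steps classed with this one are steps that start from one molecule, taken from a public data set and computed anew; they share one pattern of bonds with it: a carbon-nitrogen bond forms, two carbon-nitrogen bonds break and a carbon-nitrogen single bond becomes a double bond. For the class it counts which bonds change and which of them share an atom, nothing else in the molecule; no member has more than 10 non-hydrogen atoms. The reactant is an open-chain molecule of eight non-hydrogen atoms. C7 is an alkene carbon: a double bond joins it to a terminal methylene group, and single bonds join it to the amino nitrogen N5 and to N2. N2 is a tertiary nitrogen that bears C7, a hydroxyl group and the acetyl carbon C8, and C8 carries a methyl group and a carbonyl oxygen. N5 and C8 are the two ends of the chain N5, C7, N2, C8, and no bond joins them in the reactant. At the saddle point these four reacting atoms form a ring of four atoms. In the step, C8-N5 forms, while N2-C8 and C7-N5 break, and one molecule becomes two. One product is acetamide, in which C8 now bears the amino group. The other is a ketenimine with a hydroxyl group on nitrogen: N2-C7 rises to a double bond, and C7 now has double bonds on both sides. On geometries from B3LYP-D3(BJ)/def2-SVP throughout: electronic energies in the gas phase, with barriers from the minimum at the reactant end of the path. -0.5 kcal/mol: by so much this step's barrier moves from B3LYP-D3(BJ)/def2-SVP, 62.2 kcal/mol, to ωB97M-V/def2-TZVP, 61.7 kcal/mol. The 162 steps of its class computed alike show +0.1 kcal/mol in the median for that change, eight of ten between -2.4 kcal/mol and +4.5 kcal/mol: this step lies inside that span. A small median move, +0.1 kcal/mol: the allowance is what to mind; for a next step computed alike expect the barrier at ωB97M-V/def2-TZVP within 4.4 kcal/mol of its barrier at B3LYP-D3(BJ)/def2-SVP plus the class's median: of the steps counted, eight of ten or more bear that out. Taken as it is, this step's barrier at B3LYP-D3(BJ)/def2-SVP misses the one at ωB97M-V/def2-TZVP by 0.5 kcal/mol; with the median added the sum reads 62.3 kcal/mol and misses by 0.6 kcal/mol: within the allowance; here the barrier at B3LYP-D3(BJ)/def2-SVP taken as it is lies nearer than the sum. The 162 steps counted include this step.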